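Before any energy is named, what sits on or next to the atoms that react? Take the drawing: `C1C[N+:3]([O-:1])=[CH:8]C1.CN(C)C(=O)C[C:7]#[CH:5]>>CN(C)C(=O)C[C:7]1=[CH:5][C@@H:8]2CCC[N:3]2[O:1]1`. In the first molecule, O1 carries the formal negative charge and is bonded to N3, which carries the formal positive charge. N3 is double-bonded to C8, and C8 bears one hydrogen. Both N3 and C8 belong to a five-membered ring, closed by three methylene groups. In the second molecule, C5 is the end of the triple bond and bears one hydrogen, while C7 bears a methylene group that leads on to the dimethylamide group.

The step drawn here, read from left to right, is a 1,3-dipolar cycloaddition of a nitrone to an alkyne.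

What has to change? C8-C5 forms and O1-C7 forms, and these two new bonds close a five-membered ring of O1, N3, C8, C5 and C7. C8-N3 drops to a single bond, and C5-C7 is a double bond in the product.

The drawing leaves the energies open. The saddle point and the minima on both sides were optimised at B3LYP-D3(BJ)/def2-SVP, and at the saddle point the reacting atoms form a ring of five atoms. Every other level named here is a single point on those geometries. How high is the barrier at the geometry's own level? What does each single point give for this same saddle point, and how far does each stand from the first value?

Unless something else is named, an energy here is an electronic energy at B3LYP-D3(BJ)/def2-SVP in the gas phase and a barrier is counted from the separated molecules. The calculation gives the step a barrier that comes to 5.0 kcal/mol above the separated molecules, in electronic energy at B3LYP-D3(BJ)/def2-SVP in the gas phase. What stands in its place once the basis set is exchanged? That single point yields a barrier that comes to 4.9 kcal/mol above the separated molecules, in electronic energy at B3LYP-D3(BJ)/6-31G(d)//B3LYP-D3(BJ)/def2-SVP in the gas phase. A single point with another functional and another basis set returns a barrier that comes to 10.4 kcal/mol above the separated molecules, in electronic energy at M06-2X/6-311+G(d,p)//B3LYP-D3(BJ)/def2-SVP in the gas phase. Two levels remain, and they share one functional. With the first of them the step has a barrier that comes to 11.4 kcal/mol above the separated molecules, in electronic energy at ωB97X-D/6-311+G(d,p)//B3LYP-D3(BJ)/def2-SVP in the gas phase. With the other it has a barrier that comes to 7.6 kcal/mol above the separated molecules, in electronic energy at ωB97X-D/def2-SVP//B3LYP-D3(BJ)/def2-SVP in the gas phase.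

What about the two ends of the step, product against reactants? The geometry's own level assigns a -51.7 kcal/mol reaction energy between the separate, relaxed molecules of the two sides, in electronic energy at B3LYP-D3(BJ)/def2-SVP in the gas phase. In the same order, the single points bring a -53.2 kcal/mol reaction energy between the separate, relaxed molecules of the two sides, in electronic energy at B3LYP-D3(BJ)/6-31G(d)//B3LYP-D3(BJ)/def2-SVP in the gas phase. Next comes a -49.7 kcal/mol reaction energy between the separate, relaxed molecules of the two sides, in electronic energy at M06-2X/6-311+G(d,p)//B3LYP-D3(BJ)/def2-SVP in the gas phase. After that stands a -49.0 kcal/mol reaction energy between the separate, relaxed molecules of the two sides, in electronic energy at ωB97X-D/6-311+G(d,p)//B3LYP-D3(BJ)/def2-SVP in the gas phase. The series closes with a -56.5 kcal/mol reaction energy between the separate, relaxed molecules of the two sides, in electronic energy at ωB97X-D/def2-SVP//B3LYP-D3(BJ)/def2-SVP in the gas phase.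

Back to the saddle point: how large is each shift, taken one level at a time? For the exchanged basis set, in electronic energy in the gas phase, the change from B3LYP-D3(BJ)/def2-SVP to B3LYP-D3(BJ)/6-31G(d)//B3LYP-D3(BJ)/def2-SVP moves the barrier, counted from the separated molecules, by 0.1 kcal/mol: the two values count as about the same. For the next single point, in electronic energy in the gas phase, the change from B3LYP-D3(BJ)/def2-SVP to M06-2X/6-311+G(d,p)//B3LYP-D3(BJ)/def2-SVP raises the barrier, counted from the separated molecules, by 5.4 kcal/mol. The third entry needs the same check: in electronic energy in the gas phase, the change from B3LYP-D3(BJ)/def2-SVP to ωB97X-D/6-311+G(d,p)//B3LYP-D3(BJ)/def2-SVP raises the barrier, counted from the separated molecules, by 6.4 kcal/mol. As for the remaining level, in electronic energy in the gas phase, the change from B3LYP-D3(BJ)/def2-SVP to ωB97X-D/def2-SVP//B3LYP-D3(BJ)/def2-SVP raises the barrier, counted from the separated molecules, by 2.6 kcal/mol.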